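Notes to self on the ring splitting of `C=[C:9]1[O:7][C:2](=O)[N:4]1N`. What sits where: the ring has four atoms, C9, O7, C2 and N4. C9 carries a methylene group outside the ring, joined by a double bond. C2 carries a carbonyl oxygen outside the ring. N4 carries an amino group. O7 bridges C9 and C2, and N4 bridges C2 and C9 on the other side.

The products are `O=[C:2]=[O:7]` and `C=[C:9]=[N:4]N`. Reading the drawings against each other: N4-C2 breaks and C9-O7 breaks. C2-O7 rises to a double bond, and N4-C9 rises to a double bond as well. The reacting atoms are just the four ring atoms.

What would one expect from the structures alone? The forecaster reasoned that two ring bonds of a four-membered ring should break at quite different moments. It reasoned that cutting C9-O7 would leave O7 in a carboxylate-like unit with negative charge spread over both oxygens on C2, and that the lone pair on N4 could push toward C9. The forecaster judged the alternative, with an acylium-type C2 and an anionic N4, to be the poorer match, so it expected C9-O7 to go ahead of N4-C2. The forecaster thought the open dipolar form would be stabilised enough that the path should run in two stages. On the barrier, the forecaster argued that release of two stable cumulated fragments should keep the climb down, while it held that the carbon-oxygen bond would still cost something to break. The guess for the position of the transition state was central.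

Conventions, so I do not mix things up later: what follows is electronic energy at B3LYP-D3(BJ)/def2-SVP in the gas phase wherever nothing else is named, with each barrier counted from the minimum at the reactant end of the path. Also, bond orders are Wiberg bond orders in the IAO basis.

Now along the path, watching the two ring bonds that are cut. On the way up the calculation finds that at 25% of the stretch of the path in which the bonds change the electronic energy at B3LYP-D3(BJ)/def2-SVP in the gas phase is 36.3 kcal/mol above the minimum at the reactant end of the path, with N4-C2 at 1.46 Å (bond order 0.87), C9-O7 at 1.84 Å (0.59).

Where is the top? The calculation says that the transition state lies at 35% of the stretch of the path in which the bonds change. On the position: the blind forecast that the transition state would be central holds: judged by how far the bond changes have come, the transition state is central.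

How high is it? The calculation gives a barrier of 39.7 kcal/mol in electronic energy above the minimum at the reactant end of the path at B3LYP-D3(BJ)/def2-SVP in the gas phase. With the other functional on the same geometry the calculation gives a barrier of 42.7 kcal/mol in electronic energy above the minimum at the reactant end of the path at ωB97M-V/def2-TZVP//B3LYP-D3(BJ)/def2-SVP in the gas phase. On the height: the blind forecast of 27.0 kcal/mol for the barrier in electronic energy above the minimum at the reactant end of the path at B3LYP-D3(BJ)/def2-SVP in the gas phase came out 12.7 kcal/mol too low.

Do the two cuts go side by side? At the top, C9-O7 is further along than N4-C2 at the transition state. As markers of progress, C9-O7 reaches half of its change at 29% of the stretch of the path in which the bonds change, and N4-C2 reaches half of its change at 54% of that stretch. On the sequence: the blind forecast that C9-O7 would change before N4-C2 along the path holds: along the path N4-C2 lags behind C9-O7.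

Is there any second phase on the way down? On the shape of the path: the forecast that the path would run in two stages does not hold: the path has a single stage.

Last thing to look at is how separated the two fragments are at the product end of the stretch, where at 99% of the stretch of the path in which the bonds change the electronic energy at B3LYP-D3(BJ)/def2-SVP in the gas phase is 1.1 kcal/mol above the minimum at the reactant end of the path, with N4-C2 at 2.15 Å (bond order 0.13), C9-O7 at 2.65 Å (0.00).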